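In `CC[C:8](/[CH:7]=[N:3]/c1ccccc1)=[N+:1]=[N-:6]>>CC[c:8]1[cH:7][n:3](-c2ccccc2)[n:6][n:1]1`, an ethyl group sits on C8, a phenyl group sits on N3, and C7 carries one hydrogen. As drawn, from left to right, this step is a ring closure of an alpha-diazoimine to a 1,2,3-triazole. The left side is a single open-chain molecule with two groups joined through the C7-C8 bond. One is a diazo group at C8, drawn with a formal plus charge on N1 and a formal minus charge on N6. The other is an imine, with C7 as its carbon and N3 as its nitrogen, so the phenyl group stands directly on the imine nitrogen. N1 and N6 carry no substituent of their own, and N6 is the outer end of the diazo group. The right side is also a single molecule: a neutral five-membered ring of three nitrogens and two carbons, with the phenyl group on a ring nitrogen and the ethyl group on a ring carbon. The one new bond is N3-N6, which joins the nitrogen bearing the phenyl group to the bare outer nitrogen and closes the ring. No bond between two atoms is gone from the drawing. With the ring written in localised bonds, N3-C7 and N1-C8 each drop to a single bond and C7-C8 rises to a double bond. Each reaction energy is the difference between the minima at the two ends of the path: what the product side has, less what the reactant side has; throughout this class one molecule becomes another; the geometries, the harmonic frequencies and the energies all come from one level, B3LYP-D3(BJ)/def2-SVP in the gas phase; ideal gases, 1 atm for each species, 298.15 K: so the free energies are defined; the entropy term is the step's change of entropy times minus the temperature, and entropy that is lost gives that term a plus sign. The correction of this step is +3.8 kcal/mol: its reaction energy is -20.8 kcal/mol in electronic energy and -17.0 kcal/mol in free energy. The correction splits into +1.2 kcal/mol from zero-point energy and thermal enthalpy and +2.6 kcal/mol from the entropy term. Whatever the class, over 676 computed steps in which one molecule becomes another, the largest with 25 non-hydrogen atoms, the middle one of the corrections is +0.7 kcal/mol; four in five stay between -1.7 kcal/mol and +3.7 kcal/mol; without a class to go by, the rule by the count of molecules gives the estimate: the electronic reaction energy itself, with a margin of 3.7 kcal/mol. Among 39 counted steps of this class the median correction is +3.4 kcal/mol; +2.9 kcal/mol to +3.9 kcal/mol holds four in five; this step's own correction lies inside that range. To estimate the reaction energy in free energy of a further step of this class, add 3.4 kcal/mol to its electronic reaction energy and allow a margin of 0.5 kcal/mol (that range's widest reach from the median: at least four in five of the counted corrections are inside that margin); it is the correction's spread that the margin measures: how accurate the reaction energy is at this level is another matter. Here the rule by the count of molecules leaves -20.8 kcal/mol as it stands, and the calculation gives -17.0 kcal/mol: a gap of 3.8 kcal/mol, outside that rule's margin of 3.7 kcal/mol. With the class's median instead, -20.8 kcal/mol plus 3.4 kcal/mol makes -17.4 kcal/mol, 0.4 kcal/mol away from the computed -17.0 kcal/mol, inside the class's margin of 0.5 kcal/mol; the nearer estimate is the class's.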